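`C[C:2]1(C)[NH:4]O[C:1](=O)[C@@H:7]1N`

The bonds that have to be made and broken lie among N4, C1, C7 and C2 in `C[C:2]1(C)[NH:4]O[C:1](=O)[C@@H:7]1N>>C[C:2](C)=[CH:7]N.O=[C:1]1O[NH:4]1`. A carbon-nitrogen bond forms, a carbon-carbon bond breaks, a carbon-nitrogen bond breaks and a carbon-carbon single bond becomes a double bond: this step and the other members of its class, steps that start from one molecule, taken from two public data sets and computed anew, share this pattern of bonds. Membership goes by the changing bonds and by which of them share an atom, not by what else the molecule bears; the largest member has 10 non-hydrogen atoms.

The reactant `C[C:2]1(C)[NH:4]O[C:1](=O)[C@@H:7]1N` is a single molecule built on a five-membered ring, which runs from C2 through N4, the ring oxygen, C1 and C7 and back to C2. C2 carries two methyl groups. N4 carries one hydrogen and is bonded to the ring oxygen. C1 is a carbonyl carbon, doubly bonded to an oxygen outside the ring and singly bonded to the ring oxygen. C7 is a stereocentre that carries one hydrogen and a primary amino group. In the step, N4-C1 forms, C7-C1 and C2-N4 break, and C2-C7 rises to a double bond. At the saddle point the reacting atoms C1, C7, C2 and N4 form a ring of four atoms. One product, the enamine `C[C:2](C)=[CH:7]N`, has its new double bond between C2, with the two methyl groups, and C7, with the hydrogen and the amino group. The other product, `O=[C:1]1[NH:4]O1`, holds a new three-membered ring of C1, N4 and the oxygen that lay in the old ring.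

Counted from the minimum at the reactant end of the path: electronic energies, gas phase, geometries from B3LYP-D3(BJ)/def2-SVP throughout. -0.1 kcal/mol: by so much this step's barrier moves from M06-2X/def2-TZVP, 80.3 kcal/mol, to ωB97M-V/def2-TZVP, 80.2 kcal/mol. For that change the class's median is +0.1 kcal/mol over 419 steps computed alike; eight of ten lie between -1.2 kcal/mol and +1.2 kcal/mol; this step lies inside that span. In the median the class hardly moves, by +0.1 kcal/mol: what matters is the allowance; for a next step of this class computed alike, add the class's median to its barrier at M06-2X/def2-TZVP and allow 1.3 kcal/mol either way for the barrier at ωB97M-V/def2-TZVP: eight of ten or more of the counted steps lay inside. This step's own barriers, 80.3 kcal/mol at M06-2X/def2-TZVP and 80.2 kcal/mol at ωB97M-V/def2-TZVP, differ by 0.1 kcal/mol; the class's median added gives a sum of 80.4 kcal/mol, 0.2 kcal/mol away: within the allowance; for this one step adding the median widens the miss. This step belongs to the 419 steps counted.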